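`C[S@@:5](=[O:1])[C:3]1(C=O)CCCCC[CH2:4]1`

A: C3 carries the sulfinyl sulfur S5 and a formyl group, and its ring neighbour C4 bears H4. The reactant holds a seven-membered carbon ring. S5 also bears a methyl group and the oxygen O1. The step as drawn is `C[S@@:5](=[O:1])[C:3]1(C=O)CCCCC[CH2:4]1>>C[S:5][OH:1].O=C[C:3]1=[CH:4]CCCCC1`.

B: What do we call it?

A: As drawn, from left to right, this step is a sulfoxide syn elimination.

B: Which bonds change?

A: H4-O1 forms, while H4-C4 and C3-S5 break. C4-C3 rises to a double bond, S5-O1 drops to a single bond, and the sulfur leaves carrying O1 and H4.

B: What would one guess from the structures alone?

A: The forecaster reasoned that the formyl group would pull electron density from C3 and ease the loss of S5. It thought that C3 would relax on turning trigonal, which should lower the barrier. It expected conjugation of the new double bond with the aldehyde to stabilise the transition state and the product.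

B: And the products?

A: The forecaster judged that they should lie above the reactant in electronic energy. It reasoned that conjugation and relief at C3 would pull that back toward thermoneutral.

B: How high is the saddle point, then?

A: For the numbers, the setting, unless another is named: electronic energy, ωB97M-V/def2-TZVP//B3LYP-D3(BJ)/def2-SVP, the gas phase, with a barrier measured from the reactant at its lowest located minimum. The calculation finds a 32.7 kcal/mol barrier in electronic energy above the reactant at its lowest located minimum at ωB97M-V/def2-TZVP//B3LYP-D3(BJ)/def2-SVP in the gas phase. The blind forecast of 24.0 kcal/mol for the barrier in electronic energy above the reactant at its lowest located minimum at ωB97M-V/def2-TZVP//B3LYP-D3(BJ)/def2-SVP in the gas phase lies 8.7 kcal/mol under the calculated value.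

B: Now the corrections, one kind of energy at a time.

A: The first brings us to a 29.9 kcal/mol barrier in electronic energy with zero-point energy above the reactant at its lowest located minimum at ωB97M-V/def2-TZVP//B3LYP-D3(BJ)/def2-SVP in the gas phase. Next comes a 29.6 kcal/mol barrier in enthalpy above the reactant at its lowest located minimum at ωB97M-V/def2-TZVP//B3LYP-D3(BJ)/def2-SVP in the gas phase.

B: And free energy?

A: The harmonic treatment yields a 30.4 kcal/mol barrier in free energy (harmonic, 1 atm) above the reactant at its lowest located minimum at ωB97M-V/def2-TZVP//B3LYP-D3(BJ)/def2-SVP in the gas phase. The low modes, handled apart, leave a 30.1 kcal/mol barrier in free energy (low modes after Grimme, 1 atm) above the reactant at its lowest located minimum at ωB97M-V/def2-TZVP//B3LYP-D3(BJ)/def2-SVP in the gas phase.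

B: What does the standard state do?

A: It names the reference to which a free energy refers: a fixed pressure for a gas, a fixed concentration for a dissolved species. On the concentration reference, the harmonic case stands at a 30.4 kcal/mol barrier in free energy (harmonic, 1 M) above the reactant at its lowest located minimum at ωB97M-V/def2-TZVP//B3LYP-D3(BJ)/def2-SVP in the gas phase. The low-mode case stands at a 30.1 kcal/mol barrier in free energy (low modes after Grimme, 1 M) above the reactant at its lowest located minimum at ωB97M-V/def2-TZVP//B3LYP-D3(BJ)/def2-SVP in the gas phase.

B: Where does the step lead?

A: The path ends at a reaction energy that comes to 1.3 kcal/mol in electronic energy between the minima at the two ends of the path at ωB97M-V/def2-TZVP//B3LYP-D3(BJ)/def2-SVP in the gas phase. The same two minima show a reaction energy that comes to -9.0 kcal/mol in electronic energy between the minima at the two ends of the path at B3LYP-D3(BJ)/def2-SVP in the gas phase. The separate molecules show a reaction energy that comes to 10.9 kcal/mol in electronic energy between the separate, relaxed molecules of the two sides at ωB97M-V/def2-TZVP//B3LYP-D3(BJ)/def2-SVP in the gas phase. The blind forecast of 7.0 kcal/mol for the reaction energy in electronic energy between the separate, relaxed molecules of the two sides at ωB97M-V/def2-TZVP//B3LYP-D3(BJ)/def2-SVP in the gas phase lies 3.9 kcal/mol under the calculated value.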